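`C=[C:7]=[C:6](C(C)O)[O:2][C:8](C)=O`

Two groups sit on C6 in the reaction `C=[C:7]=[C:6](C(C)O)[O:2][C:8](C)=O>>C=[C:7]([C:8](C)=O)[C:6](C(C)O)=[O:2]`: the acetate oxygen O2, and a carbon bearing a hydroxyl group and a methyl group. A carbon-carbon bond forms, a carbon-oxygen bond breaks, a carbon-oxygen single bond becomes a double bond and a carbon-carbon double bond becomes a single bond: this step and the other members of its class, steps that start from one molecule, taken from a public data set and computed anew, share this pattern of bonds. Membership goes by the changing bonds and by which of them share an atom, not by what else the molecule bears; the largest member has 10 non-hydrogen atoms.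

The reactant `C=[C:7]=[C:6]([O:2][C:8](C)=O)C(C)O` is an allene: C6 is doubly bonded to C7, and C7 is doubly bonded in turn to a terminal methylene carbon. C7 carries no further group. O2 links C6 to C8, the carbonyl carbon of the acetate, and C8 also bears a methyl group and its carbonyl oxygen. None of C6, C7 and C8 bears a hydrogen. Along the chain through O2 and C6, C8 stands three bonds from C7. In this step the C8-O2 bond breaks and the new bond C8-C7 forms, which carries the acetyl group from O2 across to C7 within the one molecule. C6-O2 rises to a double bond, and C6-C7 drops to a single bond. At the saddle point, C6, O2, C8 and C7 make up a ring of four atoms. In the product `C=[C:7]([C:8](C)=O)[C:6](=[O:2])C(C)O`, C6 is a ketone carbon bearing O2 as its carbonyl oxygen, with the hydroxyl-bearing carbon and C7 as its neighbours; C7 is an alkene carbon bearing the terminal methylene, C6 and C8; and C8 is a second ketone carbon with its methyl group.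

On geometries from B3LYP-D3(BJ)/def2-SVP throughout: electronic energies in the gas phase, with barriers from the minimum at the reactant end of the path. The barrier of this step: 35.2 kcal/mol at B3LYP-D3(BJ)/def2-SVP; 37.8 kcal/mol at ωB97M-V/def2-TZVP; the move, +2.6 kcal/mol. Among the 82 steps of its class computed alike the median move is +1.4 kcal/mol; between -0.2 kcal/mol and +2.8 kcal/mol lie eight of ten: this step lies inside that span. The class moves by +1.4 kcal/mol in the median, by less than its allowance; on a single step the median may help or not; for a next step computed alike expect the barrier at ωB97M-V/def2-TZVP within 1.6 kcal/mol of its barrier at B3LYP-D3(BJ)/def2-SVP plus the class's median: in the class itself that held for eight of ten or more of the steps. This step's own barriers, 35.2 kcal/mol at B3LYP-D3(BJ)/def2-SVP and 37.8 kcal/mol at ωB97M-V/def2-TZVP, differ by 2.6 kcal/mol; with the median added the sum reads 36.6 kcal/mol and misses by 1.2 kcal/mol: within the allowance. This step is itself among the 82 steps counted.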